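Which bonds have to be made and broken in `c1coc(/[CH:8]=[CH:6]\[CH2:2][N:4]=[N+:3]=[N-:7])c1>>c1coc([C@@H:8]([N:7]=[N+:3]=[N-:4])[CH:6]=[CH2:2])c1`? N7-C8 forms and N4-C2 breaks: one bond forms, one breaks.

What are the two molecules? The reactant is an azide. Its group of three nitrogens, N4, N3 and N7, is bound through N4 to the methylene carbon C2. C2 is joined to C6, C6 is double-bonded to C8, and C8 stands on a furan ring, at the ring carbon next to the ring oxygen. The product holds the same atoms in another arrangement. The azide group is bound through N7 to C8, C8 still carries the furan ring, and C6 and C2 make up a vinyl group that ends in a methylene carbon.

As drawn, from left to right, this step is a [3,3]-sigmatropic shift of an allylic azide (Winstein rearrangement).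

What happens along the three carbons? C2-C6 rises to a double bond. C6-C8 drops to a single bond. The carbon-carbon double bond thus changes its place in the chain, and the azide group ends up at the opposite end of that chain.

What happens inside the azide group? It remains a chain of three nitrogens with N3 in the middle, and N3 bears the formal positive charge on both sides. N7-N3 and N3-N4 are drawn double on both sides. The formal negative charge stands on N7 in the reactant and on N4 in the product. N4 is bound to carbon in the reactant and is the free end in the product; for N7 it is the other way round.

What do the reacting carbons carry? C2 carries two hydrogens on both sides and no other group. C6 carries one hydrogen on both sides. C8 carries one hydrogen and the furan ring on both sides. The ring therefore stands on the carbon that receives the azide group, and the carbon that gives the azide group up carries no ring. In the reactant the double bond is attached directly to the ring. In the product C8 is a saturated carbon between the ring and the vinyl group, bound to hydrogen, N7, C6 and the ring carbon, and it is drawn as a stereocentre.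

A bond's progress is the share made of its change in Wiberg bond order from end to end of the path; the energies, electronic, in the gas phase, at B3LYP-D3(BJ)/def2-SVP, count from the minimum at the reactant end of the path. 26.6 kcal/mol is the barrier, +7.5 kcal/mol the reaction energy. The saddle point in numbers: N7-C8 2.18 Å (bond order 0.31) and N4-C2 2.29 Å (bond order 0.26).

The 72 steps of its class, computed alike, have a median of 52% for how far the two forming and breaking bonds have come at the saddle point, and eight of ten lie between 49% and 54%; here it is 53% on the mean: this step lies at the upper edge of that span, within a point of its end. Up to a reaction energy of +3.5 kcal/mol, their median, these steps make up the less uphill half, with saddle points at a median of 50%; the other half at 54%: in this class the bonds have come less far at the saddle points of the less uphill steps; this step is of the more uphill half. From class to class: of the 167 classes computed alike, the third whose median reaction energies are the most downhill (-107.9 kcal/mol to -35.0 kcal/mol) has its classes' saddle points at a median of 26%, the middle third 39%, the third at the uphill end (-7.8 kcal/mol to +38.4 kcal/mol) 51%; this step's class, at +3.5 kcal/mol, is of the last third; for related steps textbooks know this direction, the more downhill the earlier the saddle point, as the Hammond postulate. Of every 100 steps of this step's class 0 have the bond in N7-C8's place further along at the saddle point, 90 the one in N4-C2's place, and in 10 the two are level or no call can be made; in this step N4-C2 is the further along. In this step's class the bonds have come within 3 points of the class's median in eight of ten or more of the steps: so much to allow for on a next step of the class; less far the less uphill that next step is.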